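Question: for the shift of the cyano group in `C/[N:1]=[N+:7](\[C:5]#N)[N-:9]C` to give `C/N=N/N(C)C#N`, how high is the barrier, and how much does that number move when the level of theory is changed?

Answer. One bond has to be made and one has to be broken: N9-C5 forms and N7-C5 breaks. With labels the step is `C/[N:1]=[N+:7](\[C:5]#N)[N-:9]C>>C/[N:1]=[N:7]/[N:9](C)[C:5]#N`. In the reactant `C/[N:1]=[N+:7](\[C:5]#N)[N-:9]C` the cyano carbon C5 is attached to N7, the middle nitrogen of a chain of three. N7 carries a formal positive charge as drawn, and its neighbour N9, which bears a methyl group, carries a formal negative charge. N1, on the other side of N7, bears the second methyl group. The cyano group moves from N7 to the adjacent N9. In the product `C/[N:1]=[N:7]/[N:9](C)[C:5]#N` both formal charges are gone, and N9 holds the methyl group and the cyano group. At the saddle point the reacting atoms N7, C5 and N9 form a ring of three atoms.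

What does such a passage cost, and how does the answer depend on the level that is asked? One convention comes before any energy: energies are given in electronic energy at B3LYP-D3(BJ)/def2-SVP in the gas phase, unless something else is named, and a barrier is counted from the minimum at the reactant end of the path. The saddle point and the minima on both sides of it were optimised at that level, and every other level is a single point on those structures.

At the geometry's own level the calculation finds a barrier in electronic energy above the minimum at the reactant end of the path at B3LYP-D3(BJ)/def2-SVP in the gas phase that comes to 36.7 kcal/mol. The energy released over the whole step appears as a reaction energy of -34.0 kcal/mol in electronic energy between the minima at the two ends of the path at B3LYP-D3(BJ)/def2-SVP in the gas phase.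

Next comes the same level with its dispersion term left off. The climb then comes out as a barrier in electronic energy above the minimum at the reactant end of the path at B3LYP/def2-SVP//B3LYP-D3(BJ)/def2-SVP in the gas phase that comes to 36.3 kcal/mol. Beside it stands a reaction energy of -34.7 kcal/mol in electronic energy between the minima at the two ends of the path at B3LYP/def2-SVP//B3LYP-D3(BJ)/def2-SVP in the gas phase. As for the shift, set against B3LYP-D3(BJ)/def2-SVP, B3LYP/def2-SVP//B3LYP-D3(BJ)/def2-SVP moves the barrier, counted from the minimum at the reactant end of the path, by 0.4 kcal/mol, which counts as about the same, both in electronic energy in the gas phase.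

The two remaining levels are taken in turn. The first of them yields a barrier in electronic energy above the minimum at the reactant end of the path at M06-2X/def2-TZVP//B3LYP-D3(BJ)/def2-SVP in the gas phase that comes to 36.8 kcal/mol. Its companion is a reaction energy of -36.9 kcal/mol in electronic energy between the minima at the two ends of the path at M06-2X/def2-TZVP//B3LYP-D3(BJ)/def2-SVP in the gas phase. In comparison, set against B3LYP-D3(BJ)/def2-SVP, M06-2X/def2-TZVP//B3LYP-D3(BJ)/def2-SVP moves the barrier, counted from the minimum at the reactant end of the path, by 0.1 kcal/mol, which counts as about the same, both in electronic energy in the gas phase.

The second of them returns a barrier in electronic energy above the minimum at the reactant end of the path at ωB97M-V/def2-TZVP//B3LYP-D3(BJ)/def2-SVP in the gas phase that comes to 37.4 kcal/mol. For the two ends of the path it has a reaction energy of -36.8 kcal/mol in electronic energy between the minima at the two ends of the path at ωB97M-V/def2-TZVP//B3LYP-D3(BJ)/def2-SVP in the gas phase. Set against B3LYP-D3(BJ)/def2-SVP, ωB97M-V/def2-TZVP//B3LYP-D3(BJ)/def2-SVP moves the barrier, counted from the minimum at the reactant end of the path, by 0.7 kcal/mol, which counts as about the same, both in electronic energy in the gas phase.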